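Read the drawing of `N[CH:4]1[CH2:7][O:8][CH:1]1O>>N/[CH:4]=[CH:1]\O.[O:8]=[CH2:7]` from its substituents: an amino group sits on C4 and a hydroxyl group on C1, and these two carbons are neighbours in the ring. The bonds that change in this step: a carbon-carbon bond breaks, a carbon-oxygen bond breaks, a carbon-carbon single bond becomes a double bond and a carbon-oxygen single bond becomes a double bond; the members of its class, steps that start from one molecule, drawn from two public data sets and recomputed here, share this pattern. Of a structure only the changing bonds, and which of them have an atom in common, decide on membership; 9 non-hydrogen atoms is the largest member's size. The starting material is an oxetane, a saturated four-membered ring of C1, C4, C7 and O8. C1 carries the hydroxyl group, the ring oxygen O8 and one hydrogen, the arrangement of a hemiacetal carbon. C4 carries the amino group and one hydrogen. C7 is the ring's methylene, lying between C4 and O8. Two ring bonds break, C4-C7 and C1-O8, and these two share no atom. The ring opens into two separate molecules. At the saddle point the reacting atoms form a ring of four atoms. The products are `N/[CH:4]=[CH:1]\O`, where the new C1-C4 double bond carries the amino group on C4 and the hydroxyl group on C1, drawn on the same side, and formaldehyde, `[CH2:7]=[O:8]`, whose new carbon-oxygen double bond is C7-O8. Gas phase, electronic energies, barriers from the minimum at the reactant end of the path; the geometries come from B3LYP-D3(BJ)/def2-SVP. This step's barrier is 58.5 kcal/mol at B3LYP-D3(BJ)/def2-SVP and 60.1 kcal/mol at ωB97M-V/def2-TZVP: it moves by +1.6 kcal/mol. For that change the class's median is +3.8 kcal/mol over 99 steps computed alike; eight of ten lie between +1.7 kcal/mol and +5.4 kcal/mol; this step lies under the lower end of that span. For a next step computed alike expect the barrier at ωB97M-V/def2-TZVP within 2.1 kcal/mol of its barrier at B3LYP-D3(BJ)/def2-SVP plus the class's median: of the steps counted, eight of ten or more bear that out. For this step the sum of 58.5 kcal/mol and the median is 62.3 kcal/mol; the barrier at ωB97M-V/def2-TZVP is 60.1 kcal/mol, 2.2 kcal/mol away, outside the allowance; without the median the distance is 1.6 kcal/mol; for this one step adding the median widens the miss. This step is itself among the 99 steps counted.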